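How far does the barrier of this step differ from one level of theory to another: `C/[CH:1]=[CH:2]\O.C[C:6](=O)[C:7](C)=[CH2:5]>>C[C:6](=O)[CH:2](O)[CH2:1]C.C[C:7]#[CH:5]`?

Start with the bonds. Two bonds have to form, H5-C1 and C6-C2, and two have to break, C5-H5 and C6-C7. Now read the labels on the left. In the molecule with the hydroxyl group, C1 carries a methyl group, C2 carries the hydroxyl group, and a double bond joins the two carbons. In the ketone, the carbonyl carbon C6 is bonded to C7, and C7 is doubly bonded to the methylene end C5, which holds H5. On the right, C6 is bonded to C2 and the former H5 is bonded to C1, so C2-C1 drops to a single bond. C7-C5, drawn double on the left, is drawn triple on the right.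

At the saddle point the reacting atoms C1, C2, C6, C7, C5 and H5 form a ring of six atoms. That saddle point and the minima on both sides were optimised at B3LYP-D3(BJ)/def2-SVP in the gas phase. Every other level named below is a single point on those structures, and a barrier for this step carries the name of its level.

Two questions are open. What does going from the geometry's own level to each other level do to the barrier? And what does the barrier come to at each level? One convention comes with the numbers: unless something else is named, an energy here is an electronic energy at B3LYP-D3(BJ)/def2-SVP in the gas phase, and a barrier is counted from the separated molecules.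

Take the shifts in turn, beginning with the level that keeps the basis set of the geometry's own level. Going from B3LYP-D3(BJ)/def2-SVP to B3LYP/def2-SVP//B3LYP-D3(BJ)/def2-SVP, in electronic energy in the gas phase, raises the barrier, counted from the separated molecules, by 7.7 kcal/mol. Next come the two levels that share another basis set. Going from B3LYP-D3(BJ)/def2-SVP to M06-2X/def2-TZVP//B3LYP-D3(BJ)/def2-SVP, in electronic energy in the gas phase, raises the barrier, counted from the separated molecules, by 6.6 kcal/mol. As for the remaining level, going from B3LYP-D3(BJ)/def2-SVP to ωB97M-V/def2-TZVP//B3LYP-D3(BJ)/def2-SVP, in electronic energy in the gas phase, raises the barrier, counted from the separated molecules, by 7.1 kcal/mol.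

Now the barriers themselves, in the same order of levels. The barrier in electronic energy above the separated molecules in the gas phase, always with the saddle point and the minima on both sides as optimised at B3LYP-D3(BJ)/def2-SVP, comes to 63.1 kcal/mol at B3LYP-D3(BJ)/def2-SVP, 70.8 kcal/mol at B3LYP/def2-SVP, 69.8 kcal/mol at M06-2X/def2-TZVP and 70.2 kcal/mol at ωB97M-V/def2-TZVP.

The two sides of the reaction have their own question: what energy separates them at each level? The calculation arrives at a 16.8 kcal/mol reaction energy in electronic energy between the separate, relaxed molecules of the two sides at B3LYP-D3(BJ)/def2-SVP in the gas phase. Beside it stands a 16.8 kcal/mol reaction energy in electronic energy between the separate, relaxed molecules of the two sides at B3LYP/def2-SVP//B3LYP-D3(BJ)/def2-SVP in the gas phase. Next comes a 12.4 kcal/mol reaction energy in electronic energy between the separate, relaxed molecules of the two sides at M06-2X/def2-TZVP//B3LYP-D3(BJ)/def2-SVP in the gas phase. The series closes with a 13.0 kcal/mol reaction energy in electronic energy between the separate, relaxed molecules of the two sides at ωB97M-V/def2-TZVP//B3LYP-D3(BJ)/def2-SVP in the gas phase.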